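I start from the drawing: `COC(=O)[C:8](/[CH:6]=[CH:9]\[CH:1]=[CH:2]\C)=[C:3]=O>>COC(=O)[C:8]1=[CH:6][CH:9]=[CH:1][C@@H:2](C)[C:3]1=O`. C3 is the ketene carbon, double-bonded to C8 and to its own oxygen. C8 carries the ester group and is joined to C6. From C6 a chain runs through C9 and C1 to C2. C2 carries the methyl group. The chain holds two double bonds, C6-C9 and C1-C2. So C3 and C2 are the two ends that meet.

Now the right-hand side. The product has a ring of six atoms, with a ketone and an ester group on neighbouring ring positions. C3-C2 forms. C8-C6 rises to a double bond. C9-C1 rises to a double bond. C3-C8 drops to a single bond. C6-C9 drops to a single bond. C1-C2 drops to a single bond. I have the bookkeeping, and I can name the step.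

As drawn, from left to right, this step is a six-electron ring closure of a dienylketene to a cyclohexa-2,4-dienone.

How high is the saddle point between these two ends? Is that height one number, or does it move with the kind of energy I quote? I fix my reference now: barriers are counted from the reactant at its lowest located minimum; unless something else is named they are given in electronic energy, in the gas phase, at ωB97M-V/def2-TZVP//B3LYP-D3(BJ)/def2-SVP. On that footing the calculation gives a 12.6 kcal/mol barrier at ωB97M-V/def2-TZVP//B3LYP-D3(BJ)/def2-SVP in the gas phase, in electronic energy, above the reactant at its lowest located minimum. That is my anchor.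

I go through the kinds of energy in turn. Zero-point energy comes next, and I write down a 12.5 kcal/mol barrier at ωB97M-V/def2-TZVP//B3LYP-D3(BJ)/def2-SVP in the gas phase, in electronic energy with zero-point energy, above the reactant at its lowest located minimum. For enthalpy I note an 11.6 kcal/mol barrier at ωB97M-V/def2-TZVP//B3LYP-D3(BJ)/def2-SVP in the gas phase, in enthalpy, above the reactant at its lowest located minimum. Then free energy, with every vibration harmonic: I take a 15.0 kcal/mol barrier at ωB97M-V/def2-TZVP//B3LYP-D3(BJ)/def2-SVP in the gas phase, in free energy (harmonic, 1 atm), above the reactant at its lowest located minimum.

The soft vibrations need a decision. The treatment of low modes after Grimme gives each vibration an entropy between that of a harmonic oscillator and that of a free rotor, nearer the rotor the softer the vibration, and it keeps zero-point energy and enthalpy harmonic. With it I have a 14.0 kcal/mol barrier at ωB97M-V/def2-TZVP//B3LYP-D3(BJ)/def2-SVP in the gas phase, in free energy (low modes after Grimme, 1 atm), above the reactant at its lowest located minimum.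

One choice remains, the standard state. I switch it and record a 15.0 kcal/mol barrier at ωB97M-V/def2-TZVP//B3LYP-D3(BJ)/def2-SVP in the gas phase, in free energy (harmonic, 1 M), above the reactant at its lowest located minimum. The low-mode version there stands at a 14.0 kcal/mol barrier at ωB97M-V/def2-TZVP//B3LYP-D3(BJ)/def2-SVP in the gas phase, in free energy (low modes after Grimme, 1 M), above the reactant at its lowest located minimum.

Where does the step lead? I record a -20.6 kcal/mol reaction energy at B3LYP-D3(BJ)/def2-SVP in the gas phase, in electronic energy, between the minima at the two ends of the path. The closure has a -21.3 kcal/mol reaction energy at ωB97M-V/def2-TZVP//B3LYP-D3(BJ)/def2-SVP in the gas phase, in electronic energy, between the minima at the two ends of the path.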